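The forecaster could see the two drawn molecules, the product and the bonds that change; it could see no energy, no length and no bond order. As drawn, partner A is `[CH2:2]=[CH:1]/[CH:7]=[CH:8]\Cl`, which bears C1, C2, C7 and C8, and partner B is `[CH2:5]=[C:4](F)C(=O)OC`, which bears C4 and C5. The chlorine sits on C8, at one end of the four-carbon chain of partner A, and C2 is the methylene end of that chain. In partner B, C4 bears both the fluorine and the ester group, and C5 is a plain methylene. The product `COC(=O)[C@@:4]1(F)[CH2:2][CH:1]=[CH:7][C@@H:8](Cl)[CH2:5]1` contains a six-membered carbocycle. Its two new ring bonds are C2-C4 and C8-C5, and the double bond that remains in the ring lies between C1 and C7.

The forecaster pictured both new bonds forming within a single transition state. It reasoned that C4 is doubly substituted and already polarised by its two groups, so that the bond to it should be the weakly formed one. C2-C4 was therefore expected to be the long contact, and C8-C5 was expected to be the short one. The forecaster judged that the ring would be roughly midway in its assembly when both bonds are averaged, and it concluded that the transition state would be central. For the barrier, the forecaster assumed an ordinary value for a singly activated alkene with a plain diene. It thought that the inward chlorine, the double substitution at C4, the pairing of the ends and the exo arrangement should each add something to that value.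

The geometry comes before the energies. In the calculation the path runs in one stage, through an exo saddle point in which the reacting atoms form a ring of six. The optimised structure has C2-C4 at 2.40 Å at the transition state. The forecast of 2.40 Å for C2-C4 was exactly right, which counts as a hit. The second contact of that structure is C8-C5 at 2.15 Å. On this distance, the forecast of 2.15 Å for C8-C5 was exactly right, which counts as a hit.

How far the bonding has come is a separate question from distance, and it needs a definition: the charges are IAO charges and the bond orders are of Wiberg's kind, in the IAO basis, at B3LYP-D3(BJ)/def2-SVP. On that scale C2-C4 has made 27% of its change in bond order at the transition state, and C8-C5 has made 42% of its change in bond order. Across the pair, the two forming bonds have made 34% of their change in bond order on average. As to the position of the saddle point, the blind forecast that the transition state would be central does not hold: the transition state is early.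

The energies remain, and their convention is stated once: what follows is enthalpy at PBE0-D3(BJ)/def2-TZVP on geometries from B3LYP-D3(BJ)/def2-SVP in the gas phase wherever nothing else is named, with each barrier counted from the separated molecules. A decomposition is available in electronic energy: the 24.0 kcal/mol of electronic energy to distort partner A, the 10.6 kcal/mol of electronic energy to distort partner B and the electronic interaction energy of -15.7 kcal/mol between them add up to the barrier of 18.9 kcal/mol in electronic energy above the separated molecules at B3LYP-D3(BJ)/def2-SVP in the gas phase. The ring closure itself carries a -45.9 kcal/mol reaction energy in enthalpy between the separate, relaxed molecules of the two sides at PBE0-D3(BJ)/def2-TZVP//B3LYP-D3(BJ)/def2-SVP in the gas phase. What remains is the enthalpy of activation. Here the calculation arrives at a barrier in enthalpy above the separated molecules at PBE0-D3(BJ)/def2-TZVP//B3LYP-D3(BJ)/def2-SVP in the gas phase that comes to 21.6 kcal/mol. Against this figure, the blind forecast of 23.0 kcal/mol for the barrier in enthalpy above the separated molecules at PBE0-D3(BJ)/def2-TZVP//B3LYP-D3(BJ)/def2-SVP in the gas phase was 1.4 kcal/mol too high, which counts as a hit.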